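`[Pd+:2](<-[OH:4][B-:1]([c:3]1ccc(F)cc1)(O)O)([c:5]1ncnc(c1/C=N/O)Nc1c(OC)cccc1)<-[P:6](c1ccccc1)(c1ccccc1)c1ccccc1`

On both sides of the step the pyrimidine ring stays bonded to Pd2 through C5, with its oxime arm and its methoxyphenyl amino group untouched, and O4 stays on Pd2 and on B1. We write the whole step on the board: `[Pd+:2](<-[OH:4][B-:1]([c:3]1ccc(F)cc1)(O)O)([c:5]1ncnc(c1/C=N/O)Nc1c(OC)cccc1)<-[P:6](c1ccccc1)(c1ccccc1)c1ccccc1>>[Pd:2](<-[P:6](c1ccccc1)(c1ccccc1)c1ccccc1)([c:5]1c(c(Nc2ccccc2OC)ncn1)/C=N/O)([c:3]1ccc(cc1)F)<-[OH:4][B:1](O)O`. At the start the drawing puts O4, C5 and P6 on Pd2, and on B1 we read O4, the fluorophenyl ring through C3, and hydroxyl groups. The phosphine is triphenylphosphine, bound through P6. C3 already touches Pd2 at the start, though the drawing shows no bond between the two. The step is the transmetalation of an aryl boronate to palladium. Pd2-C3 forms and C3-B1 breaks. The source of energies and coordinates is OrbMol v2, which is a neural network potential. Before we read any result, we set down the forecast made from the drawing alone.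

The forecaster began at Pd2, a cationic centre holding an electron-rich borate through O4, and judged that borate already organised for the step, with C3 leaning on the metal. It pictured C3 sliding from boron onto palladium while O4 stayed in place as a bridge, forming a ring of Pd2, O4, B1 and C3 in the transition state. It took the fluorophenyl group as only mildly deactivated, the fluorine withdrawing through the ring yet also donating, and ready to shift across. It reasoned that the electron-poor pyrimidinyl group made the metal more electrophilic, and that the demanding site opposite the phosphine kept the new bond from tightening far at the saddle point. It then weighed the collapse of charge separation between cationic metal and anionic borate, strongly favourable in the gas phase, and the return of neutral boric acid to its oxygen-stabilised boron, against the cost of carbon ligands lying side by side and the weak dative contact left behind. From that it foresaw a low barrier and a clearly downhill step, with a saddle point somewhat early to central.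

Now we turn to the energies. Numbers mean gas-phase electronic energy, counted from the starting form. The path passes through a saddle point 10.7 kcal/mol above the start. The path was followed from a single starting conformer. For the barrier the forecast stood at 9.0 kcal/mol, 1.7 kcal/mol too low. Counted from the start, the final form is 9.6 kcal/mol lower. The guess for the end minus the start, -20.0 kcal/mol, proved 10.4 kcal/mol too low. That leaves 20.3 kcal/mol for the reverse step.

We stand at the saddle point and read the atoms around the metal. At the transition state C3 stands opposite P6, and O4 opposite C5. The angle P6-Pd2-C3 is 179° at the transition state and 174° in the form it reaches. Now come the bonds that carry the event. Pd2-C3 measures 2.13 Å at the saddle point, against 2.31 Å in the form it leaves and 2.04 Å in the form it reaches. The forecast of 2.25 Å for the forming bond at the transition state was 0.12 Å too long. C3-B1 passes from 1.65 Å in the form it leaves to 2.01 Å in the transition structure. On the breaking bond at the transition state the forecaster said 1.85 Å, which is 0.16 Å too short. Then we follow the bridge on both of its contacts. Pd2-O4 goes from 2.12 Å in the form it leaves to 2.15 Å at the saddle. B1-O4 stands at 1.48 Å at the saddle, against 1.56 Å in the form it leaves and 1.39 Å in the form it reaches. Last comes the carbon that holds the pyrimidine ring on the metal. At the transition state Pd2-C5 is 1.96 Å; it is 1.96 Å in the form it leaves and 1.95 Å in the form it reaches.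

We add the frame around these readings. The potential approximates ωB97M-V in def2-TZVPD. We keep the rest of the catalytic path off this board. This is one step of the cycle, from a complex treated as already formed.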